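How do I read this step from its structures, and what does its barrier tell me for a next step of the same kind?

Start with what is drawn: `CC(C)[C@H:9](CC#N)[C:4](=O)[CH:8]=[N+:2]=[N-:3]>>CC(C)[C@H:9](CC#N)[CH:8]=[C:4]=O.[N:2]#[N:3]`. As drawn, from left to right, this step is a Wolff rearrangement.

Look at the groups on the reacting atoms. C4 is a carbonyl carbon: it carries the oxygen and stands between C9 and C8. C9 is a stereocentre that bears a hydrogen, an isopropyl group and a cyanomethyl group. C8 carries one hydrogen and the diazo unit made of N2 and N3. N2, the nitrogen joined to C8, has the formal positive charge, and N3, at the end of that unit, has the formal negative charge, while the molecule as a whole is neutral. The carbon chain through the reacting atoms therefore reads C9, C4, C8.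

Now take the bonds one at a time. C8-N2 breaks, and the two nitrogens leave as dinitrogen, a neutral molecule in which N2-N3 rises to a triple bond. C9-C4 breaks too, and C9-C8 forms as a new bond. C4-C8 rises to a double bond.

What is new in the product is the chain C9, C8, C4, a ketene: C8 bears its hydrogen, C9 and the double bond to C4, and C4 bears the oxygen and C8. The formal charges are gone. The isopropyl and cyanomethyl groups stay on C9, and the labelled structures give C9 the same handedness, with C8 in the place of C4. The reactant and the products are all drawn without a ring.

Barriers from the reactant at its lowest located minimum, in electronic energy, in the gas phase, on geometries optimised at B3LYP-D3(BJ)/def2-SVP. At B3LYP-D3(BJ)/def2-SVP this step's barrier is 43.7 kcal/mol, at ωB97M-V/def2-TZVP 34.1 kcal/mol: a move by -9.6 kcal/mol. The class's own record, 101 steps computed alike: a median move of -10.2 kcal/mol, eight of ten from -11.1 kcal/mol to -8.2 kcal/mol: this step lies inside that span. For a next step of this class computed alike: add the class's median to the barrier at B3LYP-D3(BJ)/def2-SVP and allow for 2.0 kcal/mol: in eight of ten or more of these steps the sum lay that near the barrier at ωB97M-V/def2-TZVP. On this step itself 43.7 kcal/mol with the median added gives 33.5 kcal/mol, 0.6 kcal/mol from the 34.1 kcal/mol at ωB97M-V/def2-TZVP: within that allowance; with nothing added the two barriers lie 9.6 kcal/mol apart; this step is one of the 101 steps counted.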